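`C[C:3]#[N+:9][O-:7].CC/[CH:8]=[N:1]/C`

Five atoms form the ring in which the bonds of this step change: C3, N9 and O7 from one molecule, N1 and C8 from the other. The reaction as drawn is `C[C:3]#[N+:9][O-:7].CC/[CH:8]=[N:1]/C>>CC[C@@H:8]1[O:7][N:9]=[C:3](C)[N:1]1C`. The step drawn here, read from left to right, is a 1,3-dipolar cycloaddition of a nitrile oxide to an imine. Read from the structures, partner A is `C[C:3]#[N+:9][O-:7]`, which bears C3, O7 and N9, and partner B is `CC/[CH:8]=[N:1]/C`, which bears N1 and C8.

C3 carries a methyl group and is triply bonded to N9, which bears a formal positive charge; O7, on the other side of N9, bears a formal negative charge. C8 carries an ethyl group and one hydrogen and is doubly bonded to N1, which carries a methyl group. Two bonds form, C3-N1 and O7-C8. In the product C3-N9 is drawn as a double bond, N1-C8 drops to a single bond, and N9-O7 is drawn single on both sides of the arrow. The methyl group on C3 and the ethyl group on C8 sit directly on atoms of the new bonds.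

How long are the two new bonds at the saddle point, and what lengths do they reach in the product? The optimised saddle point has 2.03 Å for C3-N1 and 2.42 Å for O7-C8 at the transition state. The closed ring has C3-N1 at 1.39 Å at the product end of the path and O7-C8 at 1.43 Å.

By bond order is meant the Wiberg bond order in the IAO basis, by charge the IAO charge, at B3LYP-D3(BJ)/def2-SVP. How far has each new bond come? C3-N1 has covered 30% of the way to its product bond order at the transition state, and O7-C8 has covered 18% of the way to its product bond order. And the three bonds of the ring that exist from the start? The calculation finds a bond order of 2.10 for C3-N9, a bond order of 1.70 for N1-C8 and a bond order of 1.34 for N9-O7. Where between reactant and product does this point lie? On average the two forming bonds stand at 24% of their change in bond order, and the transition state is early. In what sequence do the new bonds change, and in how many stages? Along the path C3-N1 changes before O7-C8, and along the path the bonds change in one stage. This comes with a synchronicity of 0.77 at the transition state.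

How high is the climb to this saddle point? What follows is free energy (harmonic, 1 M) at ωB97M-V/def2-TZVP on geometries from B3LYP-D3(BJ)/def2-SVP in the gas phase, with each barrier counted from the complex of the two partners, wherever nothing else is named. The calculation gives a 19.3 kcal/mol barrier at ωB97M-V/def2-TZVP//B3LYP-D3(BJ)/def2-SVP in the gas phase, in free energy (harmonic, 1 M), above the complex of the two partners. Where does the step end? It closes with a reaction energy of -32.5 kcal/mol at ωB97M-V/def2-TZVP//B3LYP-D3(BJ)/def2-SVP in the gas phase, in free energy (harmonic, 1 M), between the minima at the two ends of the path.

What does it cost to bend each partner into shape, and what comes back from their interaction? The 20.3 kcal/mol of electronic energy to distort partner A, the 3.6 kcal/mol of electronic energy to distort partner B and the electronic interaction energy of -15.2 kcal/mol between them add up to the barrier of 8.7 kcal/mol in electronic energy above the separated molecules at B3LYP-D3(BJ)/def2-SVP in the gas phase. Between which frontier orbitals of the two partners is the gap narrower? The gap from the HOMO of partner B to the LUMO of partner A at B3LYP-D3(BJ)/def2-SVP, 7.5 eV, is larger than the gap from the HOMO of partner A to the LUMO of partner B at B3LYP-D3(BJ)/def2-SVP, 6.9 eV.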